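`C1CC1[C:5]#[N+:3][O-:9].C[C:8]#[CH:7]>>C[c:8]1[o:9][n:3][c:5](C2CC2)[cH:7]1`

`C1CC1[C:5]#[N+:3][O-:9].COC[C:8]#[CH:7]>>COC[c:8]1[o:9][n:3][c:5](C2CC2)[cH:7]1`

Taken from left to right as drawn, the one reaction is a 1,3-dipolar cycloaddition of a nitrile oxide to an alkyne and so is the other.

One group is all that separates the two drawings: the methyl member has a methyl group on C8, and the methoxymethyl member has a methoxymethyl group there. On the left-hand side of each reaction stand two separate molecules: the nitrile oxide, with the chain C5, N3, O9 and a cyclopropyl ring on C5, and a terminal alkyne, with C7 as the end carbon carrying hydrogen and C8 as the inner carbon. On the right-hand side stands one molecule, an isoxazole, with a five-membered ring of C8, O9, N3, C5 and C7. Two bonds are new in both reactions: C5-C7 forms and O9-C8 forms. The triple bonds between C5 and N3 and between C7 and C8 are gone, and each of these atom pairs now sits in the ring. The plus charge on N3 and the minus charge on O9 are gone as well. The changed group sits directly on C8, an atom with a new bond, on both sides: on the alkyne carbon at the left and on the ring carbon next to O9 at the right. In the methoxymethyl member, its ether oxygen lies one carbon away from C8.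

The same structures, those optimised at B3LYP-D3(BJ)/def2-SVP, are used at both levels; reaction energies are ranked with their signs, the more negative being the lower, and not ranked at 1.0 kcal/mol or less apart; neither the kind of energy nor the medium changes: each number is an electronic reaction energy in the gas phase; one definition serves both members: right-hand side less left-hand side, taken between the separate, relaxed molecules of the two sides.

The reaction energies at B3LYP/def2-SVP are -77.3 kcal/mol (the methyl member) and -77.9 kcal/mol (the methoxymethyl member); with a difference of 0.6 kcal/mol no lower member is named.

For the reaction energy at B3LYP-D3(BJ)/def2-SVP the calculation returns -82.4 kcal/mol for the methyl member and -83.5 kcal/mol for the methoxymethyl member; the two differ by 1.1 kcal/mol, with the methoxymethyl member the lower.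

Run the methoxymethyl member's reaction forwards and the methyl member's backwards, on paper: the energy of that exchange is the methoxymethyl member's reaction energy less the methyl member's.

From B3LYP/def2-SVP to B3LYP-D3(BJ)/def2-SVP, -5.1 kcal/mol is the shift of the methyl member's reaction energy and -5.6 kcal/mol that of the methoxymethyl member's; with its sign, the difference is -0.6 kcal/mol before and -1.1 kcal/mol after the change, 0.5 kcal/mol apart.

For this class the count runs over 101 pairs, which draw on 82 reactions: 0.4 kcal/mol is the median size of a difference's change, 6.1 kcal/mol that of a reaction energy's shift; in eight pairs out of ten the change is 1.1 kcal/mol or less; a lower member can be named at B3LYP/def2-SVP in 61 pairs: at B3LYP-D3(BJ)/def2-SVP the same member is lower in 53, the other in none, and the call is too close in 8; this pair was itself counted.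

Given a further pair from this class, the difference at B3LYP/def2-SVP serves as the estimate at B3LYP-D3(BJ)/def2-SVP, to within 1.1 kcal/mol eight times out of ten; of the 61 ranked pairs the ranking survives in 53; for a single reaction energy the median shift is 6.1 kcal/mol, two times the difference's 0.4 kcal/mol or more; the accuracy of either level is not what these counts test.

Held against that rule, this pair's difference changes by 0.5 kcal/mol, within the rule's 1.1 kcal/mol; and a ranking is possible at B3LYP-D3(BJ)/def2-SVP (the methoxymethyl member lower) but not at B3LYP/def2-SVP.

How often such an estimate holds was counted on some computed cases of the class; for further cases it may hold less often.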